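The bonds to be made and broken in `[BH3-:8][NH3+:1].COC[C:3](c1ccccc1F)=[O:4]>>[BH2:8][NH2:1].COC[C@H:3](c1ccccc1F)[OH:4]` are four bonds to hydrogen: H1-O4 and H8-C3 form, while H1-N1 and B8-H8 break. As drawn, from left to right, this step is a transfer of two hydrogens from an amine borane to a carbonyl group. The amine borane `[BH3-:8][NH3+:1]` consists of a boron atom, B8, joined to a nitrogen atom, N1, and each of these two atoms carries three hydrogens. Its formal charges are drawn as minus on B8 and plus on N1. H1 is one of the three hydrogens on N1, and H8 is one of the three on B8. The partner `COC[C:3](=[O:4])c1ccccc1F` is a ketone. Its carbonyl carbon C3 is double bonded to O4 and carries two further groups: a methoxymethyl group and a six-membered benzene ring with a fluorine on the ring carbon next to the point of attachment. As drawn, neither C3 nor O4 bears a hydrogen. The two hydrogens have separate destinations: H8 passes from B8 to C3, and H1 passes from N1 to O4. In the same step, C3-O4 drops to a single bond. The methoxymethyl group, the ring and the fluorine keep all their bonds. New in `COC[C@@H:3]([OH:4])c1ccccc1F` is a hydroxyl group, O4 bearing the former H1, and C3 now bears the former H8, O4, the methoxymethyl group and the fluorinated ring: four different groups, drawn in one configuration. The other product, `[BH2:8][NH2:1]`, has two hydrogens on B8 and two on N1, and it is drawn neutral. Gas phase, electronic energies, barriers from the complex of the two partners; the geometries come from B3LYP-D3(BJ)/def2-SVP. A complex of the two molecules lies 11.1 kcal/mol below them at B3LYP-D3(BJ)/def2-SVP, and the saddle point 0.3 kcal/mol below them: counted from the separated molecules the barrier would be negative, so the barriers here count from the complex. Keep basis-set superposition in mind: with a double-zeta basis, partners that sit close use each other's basis functions, so the complex and the saddle point both come out a few kcal/mol too low relative to the separated molecules. This step's barrier is 10.8 kcal/mol at B3LYP-D3(BJ)/def2-SVP and 12.5 kcal/mol at B3LYP-D3(BJ)/def2-TZVP: it moves by +1.7 kcal/mol. For that change the class's median is +1.4 kcal/mol over 155 steps computed alike; eight of ten lie between +0.7 kcal/mol and +1.9 kcal/mol; this step lies inside that span. In eight of ten or more of these steps the class's median, added to the barrier at B3LYP-D3(BJ)/def2-SVP, gave the barrier at B3LYP-D3(BJ)/def2-TZVP to within 0.7 kcal/mol: on a next step of the class computed alike allow for that much. For this step too the sum came within the allowance: 12.2 kcal/mol, 0.3 kcal/mol from its barrier at B3LYP-D3(BJ)/def2-TZVP; with nothing added the two barriers lie 1.7 kcal/mol apart; this step is itself among the 155 steps counted.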